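`O=[N+]([O-])c1ccc(-c2cn[c:6]([N:8]=[N+:7]=[N-:2])[n:9]c2)cc1>>O=[N+]([O-])c1ccc(-c2cn[c:6]3[n:8][n:7][n:2][n:9]3c2)cc1` and `c1ccc(-c2cn[c:6]([N:8]=[N+:7]=[N-:2])[n:9]c2)cc1>>c1ccc(-c2cn[c:6]3[n:8][n:7][n:2][n:9]3c2)cc1`.

One class holds both reactions shown: taken from left to right as drawn, either one is an azide-tetrazole ring closure.

The 4-nitrophenyl member and the phenyl member share one skeleton and one reacting unit. On the left-hand side of each, a six-membered ring with two nitrogens carries an azide group on C6, the ring carbon that lies between N9 and the other ring nitrogen, and an aryl group on the ring carbon opposite C6. The azide chain consists of N8, N7 and N2, with N8 on C6 and N2 at its free end; N7 bears a formal positive charge and N2 a formal negative one. The right-hand side of each is a fused bicycle: a five-membered ring of four nitrogens and one carbon shares an edge with the six-membered ring. Its atoms are C6, N8, N7, N2 and N9, and the shared edge is C6-N9. The new bond is N9-N2, which closes this ring by joining the free end of the chain to the ring nitrogen. No bond drawn on the left-hand side is gone; what is gone are the two formal charges of the chain. C6-N8 gains double-bond character. The one group that is changed is on the aryl ring: the 4-nitrophenyl member has a nitro group para to the bond that ties the aryl ring to the six-membered ring, and the phenyl member has a hydrogen atom there. On both sides this group sits further off, on no atom whose bonds change and next to none; the aryl-bearing carbon is separated from N9 by one ring carbon.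

A difference of 1.0 kcal/mol or less is too close to call; above that, the lower reaction energy is the more negative or less positive one; neither the kind of energy nor the medium changes: each number is an electronic reaction energy in the gas phase; a reaction energy is, for both members, the difference between the reactant and the product, each at its lowest located minimum, left-hand side subtracted from right-hand side; at neither level is a structure relaxed again: reactants and products stand as optimised at B3LYP-D3(BJ)/def2-SVP.

The reaction energies at B3LYP-D3(BJ)/def2-SVP are 7.4 kcal/mol (the 4-nitrophenyl member) and 6.1 kcal/mol (the phenyl member), so that the phenyl member lies 1.3 kcal/mol lower.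

At B3LYP-D3(BJ)/def2-TZVP the 4-nitrophenyl member shows a reaction energy of 7.4 kcal/mol, the phenyl member one of 6.0 kcal/mol, so that the phenyl member lies 1.4 kcal/mol lower.

Subtracting the 4-nitrophenyl member's reaction energy from the phenyl member's gives the energy of a formal exchange: the phenyl member's reaction forwards, the 4-nitrophenyl member's backwards.

The step from B3LYP-D3(BJ)/def2-SVP to B3LYP-D3(BJ)/def2-TZVP changes the reaction energy of the 4-nitrophenyl member by 0.0 kcal/mol and that of the phenyl member by -0.1 kcal/mol; the difference between the two changes by 0.1 kcal/mol, from -1.3 kcal/mol to -1.4 kcal/mol.

For this class the count runs over 447 pairs, which draw on 391 reactions: signs aside, the median is 0.1 kcal/mol for a reaction energy's shift and 0.1 kcal/mol for a difference's change, and 0.3 kcal/mol bounds the change in eight pairs out of ten; 162 pairs can be ranked at B3LYP-D3(BJ)/def2-SVP, and at B3LYP-D3(BJ)/def2-TZVP the ranking is unchanged in 153, reversed in none and lost, as too close, in 9; the pairs counted for the class include this pair.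

If a further pair from the class is to be judged, carry the difference at B3LYP-D3(BJ)/def2-SVP over unchanged; eight times out of ten the difference at B3LYP-D3(BJ)/def2-TZVP lies within 0.3 kcal/mol of that; the ranking is kept in 153 of 162 ranked pairs; in this class one reaction energy alone shifts no more than a difference changes: 0.1 kcal/mol against 0.1 kcal/mol in the median; what is measured is the change of level, not the error of either level.

Held against that rule, this pair's difference changes by 0.1 kcal/mol, within the rule's 0.3 kcal/mol; the ranking is the same both times: the phenyl member lies lower at B3LYP-D3(BJ)/def2-SVP and at B3LYP-D3(BJ)/def2-TZVP.

How often such an estimate holds was counted on some computed cases of the class; for further cases it may hold less often.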